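An ethyl group on one bridgehead carbon, a hydrogen on the other, and a trifluoromethyl group on each carbon of one double bond: these are the groups on and next to the reacting atoms of `CC[C@@:4]12O[C@@H:2]([CH:7]=[CH:8]1)[C:5](C(F)(F)F)=[C:1]2C(F)(F)F>>CC[c:4]1o[cH:2][cH:7][cH:8]1.FC(F)(F)[C:5]#[C:1]C(F)(F)F`. As drawn, from left to right, this step is a retro-Diels-Alder loss of an alkyne from a 7-oxanorbornadiene to a furan.

How is the reactant built? Its carbon skeleton is a six-membered ring, and one oxygen atom bridges that ring across. The two bridgehead carbons are C4 and C2. Three links run between them: the oxygen atom, the pair C8 and C7, and the pair C1 and C5.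

Which atom bears what? C4 bears the ethyl group and is bonded to the oxygen, to C8 and to C1. C2 bears a hydrogen and is bonded to the oxygen, to C7 and to C5. C7 and C8 each bear one hydrogen and share a double bond. C5 and C1 share the other double bond, and each bears a trifluoromethyl group. C5 is bonded to C2, and C1 is bonded to C4.

Which bonds change? Two bonds break: C4-C1 and C2-C5. Each joins a bridgehead to a carbon of the double bond that carries the trifluoromethyl groups. Both carbon-oxygen bonds of the bridge stay in place. C4-C8 gains double-bond character, and C7-C2 gains it as well. C8-C7 drops to a single bond. C5-C1 rises to a triple bond.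

What comes apart? `CC[c:4]1[cH:8][cH:7][cH:2]o1` is the furan, a five-membered ring of four carbons and the oxygen. On it, C4 bears the ethyl group, and C2, C7 and C8 each bear a hydrogen. `FC(F)(F)[C:5]#[C:1]C(F)(F)F` is the alkyne, and the one substituent on each of C5 and C1 is a trifluoromethyl group.

Gas phase, electronic energies, barriers from the reactant at its lowest located minimum; the geometries come from B3LYP-D3(BJ)/def2-SVP. This step's barrier is 32.1 kcal/mol at B3LYP-D3(BJ)/def2-SVP and 37.6 kcal/mol at ωB97M-V/def2-TZVP: it moves by +5.5 kcal/mol. That move has a median of +5.4 kcal/mol in its class (153 steps computed alike) and runs from +3.9 kcal/mol to +7.1 kcal/mol in eight of ten: this step lies inside that span. What to allow for on a next step of this class computed alike: 1.7 kcal/mol around the barrier at B3LYP-D3(BJ)/def2-SVP with the class's median added, as in eight of ten or more of these steps. For this step the sum is 37.5 kcal/mol and the barrier at ωB97M-V/def2-TZVP 37.6 kcal/mol: 0.1 kcal/mol apart, within the allowance.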